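A: Here is the step: `O=C(C(F)(F)F)/[CH:7]=[CH:10]/[CH:8]=[CH:4]\[CH:6]=[C:5]=[O:1]>>O=C(C(F)(F)F)[C@H:7]1[C:5](=[O:1])[CH:6]=[CH:4][CH:8]=[CH:10]1`. C7 carries the trifluoroacetyl group and one hydrogen. At the other end of the chain stands C5, the ketene carbon, doubly bonded to O1 and to C6.

B: What links those two ends?

A: Four carbons, C10, C8, C4 and C6, each with one hydrogen. Going along the chain from C7, the drawing gives a double bond at C10-C7, a single bond at C8-C10, a double bond at C4-C8, a single bond at C6-C4 and a double bond at C5-C6.

B: Which new connection does the product show?

A: C5-C7 forms, so a ring closes.

B: How large is that ring, and what hangs on it?

A: The product has a six-membered ring of carbons only. C7 now stands between two carbonyl groups, the trifluoroacetyl group and the ring ketone at C5.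

B: Does a hydrogen change place anywhere?

A: Hydrogens stay where they are: each carbon of the chain bears the same count on both sides of the arrow.

B: And the double bonds of the chain?

A: The reactant's chain has three carbon-carbon double bonds and the product's ring has two, and the third pair of electrons becomes the new single bond. One bond forms, none breaks, and the rest is a reshuffling of bond orders.

B: What shape does the calculation give the saddle point of this closure?

A: At the saddle point, the trifluoroacetyl carbonyl is s-trans to the reacting C10-C7 double bond.

B: How high does that saddle point stand above the open chain?

A: Energies are electronic, at B3LYP-D3(BJ)/def2-SVP; the barrier is counted from the minimum at the reactant end of the path; each number in a solvent rests on single points at the gas-phase geometries and is set against the gas phase; 0.5 kcal/mol or less counts as about the same. For this ring closure the calculation finds a barrier of 6.0 kcal/mol in the gas phase.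

B: Acetonitrile lowers the barrier by 0.3 kcal/mol in the conductor-like model and lowers it by 0.2 kcal/mol in SMD: both count as about the same as in the gas phase.

A: Toluene lowers the barrier by 0.1 kcal/mol in the conductor-like model and leaves it unchanged to the tenth of a kcal/mol in SMD: both count as about the same as in the gas phase.

B: Acetonitrile and toluene leave the barrier about where the other does, 0.2 kcal/mol apart, both in the conductor-like model.

A: By charge is meant the IAO charge.

B: The labelled atoms are the chain carbons C7, C10, C8, C4, C6 and C5 and the ketene oxygen O1: C5-C7 forms, C6-C4 rises to a double bond, C8-C10 rises to a double bond, C5-C6 drops to a single bond, C4-C8 drops to a single bond, C10-C7 drops to a single bond, and O1-C5 is drawn double on both sides.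

A: Signs aside, the labelled atoms bear about as much charge at the transition state as at the reactant end of the path. In every 100 steps computed alike whose labelled atoms bear about as much charge, signs aside, at the transition state, acetonitrile in the conductor-like model lowers the barrier in 51, raises it in 16 and leaves it about the same in 33: this step belongs to the 33 with about the same barrier; in SMD acetonitrile leaves this step's barrier about the same.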